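`CC(C)/[CH:5]=[S+:7]/[O-:2].CCOC[C:3]#[CH:1]`

Two new bonds have to be made here, C5-C1 and O2-C3, in `CC(C)/[CH:5]=[S+:7]/[O-:2].CCOC[C:3]#[CH:1]>>CCOC[C:3]1=[CH:1][C@H:5](C(C)C)[S:7][O:2]1`. No bond is drawn as breaking outright. C5-S7, drawn double, drops to a single bond in the product. C1-C3, drawn triple in the alkyne, stands as a double bond in the ring. The formal charges on S7 and O2 are gone from the product, and the ring as drawn holds five atoms: C3, C1, C5, S7 and O2.

As drawn, from left to right, this step is a 1,3-dipolar cycloaddition of a sulfine (a thiocarbonyl oxide) to an alkyne. This sulfine has two forms, and this step starts from the one with the larger group on carbon across from the oxygen; its barrier and reaction energy count from that form alone.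

What has to be known next? How high does the saddle point between these two ends stand, and in what is that height counted? One word, barrier, covers several numbers for one and the same saddle point, each correct on its own terms. Which energy is meant, and from what zero? For a start, what follows is electronic energy at ωB97M-V/def2-TZVP on geometries from B3LYP-D3(BJ)/def2-SVP in the gas phase, with each barrier counted from the separated molecules, wherever nothing else is named.

On that footing the saddle point carries a barrier that comes to 19.1 kcal/mol in electronic energy above the separated molecules at ωB97M-V/def2-TZVP//B3LYP-D3(BJ)/def2-SVP in the gas phase. Is that bare number enough? It leaves out the vibrations of the molecules, and a sceptic asks what they add. Counting the zero-point energy, the calculation arrives at a barrier that comes to 19.9 kcal/mol in electronic energy with zero-point energy above the separated molecules at ωB97M-V/def2-TZVP//B3LYP-D3(BJ)/def2-SVP in the gas phase. The barrier, counted from the separated molecules, moves by 0.8 kcal/mol when electronic energy with zero-point energy takes the place of electronic energy at B3LYP-D3(BJ)/def2-SVP in the gas phase: the two values count as about the same. The next question concerns enthalpy. Here the step has a barrier that comes to 19.5 kcal/mol in enthalpy above the separated molecules at ωB97M-V/def2-TZVP//B3LYP-D3(BJ)/def2-SVP in the gas phase. The barrier, counted from the separated molecules, moves by 0.4 kcal/mol when enthalpy takes the place of electronic energy at B3LYP-D3(BJ)/def2-SVP in the gas phase: the two values count as about the same.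

What of the free energy? The free energy of activation is the difference in free energy between the transition state and the starting molecules, each in its chosen standard state. With all modes harmonic, this step has a barrier that comes to 32.5 kcal/mol in free energy (harmonic, 1 atm) above the separated molecules at ωB97M-V/def2-TZVP//B3LYP-D3(BJ)/def2-SVP in the gas phase. The barrier, counted from the separated molecules, rises by 13.4 kcal/mol when free energy (harmonic, 1 atm) takes the place of electronic energy at B3LYP-D3(BJ)/def2-SVP in the gas phase.

How much hangs on the low modes? The treatment after Grimme brings a barrier that comes to 33.5 kcal/mol in free energy (low modes after Grimme, 1 atm) above the separated molecules at ωB97M-V/def2-TZVP//B3LYP-D3(BJ)/def2-SVP in the gas phase. And how much hangs on the standard state? Harmonic modes, at the new standard state, yield a barrier that comes to 30.6 kcal/mol in free energy (harmonic, 1 M) above the separated molecules at ωB97M-V/def2-TZVP//B3LYP-D3(BJ)/def2-SVP in the gas phase. Low modes after Grimme, at that standard state, give a barrier that comes to 31.6 kcal/mol in free energy (low modes after Grimme, 1 M) above the separated molecules at ωB97M-V/def2-TZVP//B3LYP-D3(BJ)/def2-SVP in the gas phase. The barrier, counted from the separated molecules, rises by 12.5 kcal/mol when free energy (low modes after Grimme, 1 M) takes the place of electronic energy at B3LYP-D3(BJ)/def2-SVP in the gas phase.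

Where does the step lead, then? The step has a reaction energy of -51.9 kcal/mol in electronic energy between the minima at the two ends of the path at ωB97M-V/def2-TZVP//B3LYP-D3(BJ)/def2-SVP in the gas phase. The path shows a reaction energy of -62.8 kcal/mol in electronic energy between the minima at the two ends of the path at B3LYP-D3(BJ)/def2-SVP in the gas phase.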